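At the reactant end of the path every bond stands as drawn, and the drawing is the thing to check: `CC(=O)[C@@H]1[C@H](C(F)(F)F)[C@H:9]2[CH:8]=[CH:6][C@@H:2]1[C:5](=O)[O:4]2>>O=[C:5]=[O:4].CC(=O)[C@@H]1[C@H](C(F)(F)F)[CH:9]=[CH:8][CH:6]=[CH:2]1`. The step drawn here, read from left to right, is a retro-Diels-Alder loss of carbon dioxide from the bicyclic adduct of a 2-pyrone and an alkene.

Take nothing on trust and read the reactant atom by atom, `CC(=O)[C@@H]1[C@H](C(F)(F)F)[C@H:9]2[CH:8]=[CH:6][C@@H:2]1[C:5](=O)[O:4]2`. The molecule holds a six-membered carbon ring, bridged by an ester link. C2 and C9 are the bridgeheads. C5 is bonded to C2 and carries a carbonyl oxygen, and O4 joins C5 to C9. C6 and C8 share the ring's double bond. The ring carbon next to C9 carries the trifluoromethyl group, and the ring carbon next to C2 carries the acetyl group.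

Two bonds must break, C2-C5 and C9-O4, and that frees C5 and O4 as carbon dioxide. In the remaining ring, C2-C6 rises to a double bond, C8-C9 rises to a double bond and C6-C8 drops to a single bond. O4-C5 rises to a double bond in the carbon dioxide. The acetyl and trifluoromethyl groups stay on their carbons.

Two definitions come next, to keep the numbers honest. By bond order is meant the Wiberg bond order in the IAO basis, by charge the IAO charge. The level is B3LYP-D3(BJ)/def2-SVP in the gas phase and the energies are given in electronic energy, unless something else is named; a barrier is counted from the minimum at the reactant end of the path.

Where do C2-C5 and C9-O4 stand at the opening of the stretch? In the calculation, 1% into the stretch of the path in which the bonds change, the electronic energy at B3LYP-D3(BJ)/def2-SVP in the gas phase stands at 7.3 kcal/mol above the minimum at the reactant end of the path; C2-C5 is 1.53 Å long (bond order 0.92), C9-O4 is 1.60 Å long (0.84).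

Where does the transition state lie? The transition state lies at 52% of the stretch of the path in which the bonds change. And by the bond orders? The two breaking bonds have made 55% of their change in bond order at the transition state, on average: by that measure (under 40% early, over 60% late) it is central; where it lies on the way, in per cent of the stretch, is another measure.

How high is the climb to the transition state? The calculation finds a barrier in electronic energy above the minimum at the reactant end of the path at B3LYP-D3(BJ)/def2-SVP in the gas phase that comes to 35.0 kcal/mol. Beside it stands a barrier in electronic energy above the minimum at the reactant end of the path at ωB97M-V/def2-TZVP//B3LYP-D3(BJ)/def2-SVP in the gas phase that comes to 42.3 kcal/mol.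

Do C2-C5 and C9-O4 break together or one after the other? Along the path C2-C5 lags behind C9-O4. Where on the stretch does each of them reach the midpoint of its change? C9-O4 reaches half of its change at 40% of the stretch of the path in which the bonds change, while C2-C5 reaches half of its change at 57% of that stretch. And at the transition state itself? At the transition state, C2-C5 is less advanced than C9-O4. Along the path the bonds change in one stage.

What lengths and bond orders do C2-C5 and C9-O4 have at the middle of the stretch? 50% into the stretch of the path in which the bonds change, the electronic energy at B3LYP-D3(BJ)/def2-SVP in the gas phase stands at 34.9 kcal/mol above the minimum at the reactant end of the path; C2-C5 is 1.81 Å long (bond order 0.57), C9-O4 is 2.13 Å long (0.31). The point at 50% of that stretch is not the path's end: its energy stands 49.0 kcal/mol above the minimum at the product end of the path. For the whole step the calculation has a reaction energy in electronic energy between the minima at the two ends of the path at B3LYP-D3(BJ)/def2-SVP in the gas phase that comes to -14.1 kcal/mol.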